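The forecaster reasoned that everything here would hang on a single coordinate, the stretch of one ring bond. I want to follow that thought and then check it.

I start with the structures. The reactant is `C[n:6]1[n:5][n:7][c:1](N)[c:3]1N`. It is a ring of five atoms as drawn. N6 carries a methyl group. C1 and C3 each carry an amino group. The product is `C/[N:6]=[C:3](\N)[C:1](N)=[N+:7]=[N-:5]`, an open chain. I compare the two drawings. N6-N5 breaks. N6-C3 rises to a double bond. C3-C1 drops to a single bond. N7 and N5 end up as the diazo end of the chain, attached to C1. N6 ends up as an imine nitrogen. That is the whole event as drawn.

Now the forecast. The forecaster thought that the two amino groups would push electron density into the ring and make it somewhat less comfortable. It reasoned that the same groups would steady the open chain, one next to the diazo unit and one next to the new imine. The forecaster concluded that both effects should take something off the barrier. It thought that the methyl group on N6 would loosen the breaking bond slightly. Against that, the forecaster argued that opening a delocalised ring should be costly. From this balance it guessed its barrier. For the geometry, the forecaster pictured the breaking bond stretched beyond a bonded distance, yet it expected the bond to be short of the separated arrangement of the product. The forecaster inferred that the transition state would be central.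

I commit to checking in this order: geometry, bond orders, position, energy.

Geometry. The reacting atoms form a ring of five atoms at the saddle point. The optimised saddle point has a single imaginary frequency of 172i cm-1. I look at the breaking bond. The path starts with N6-N5 at 1.36 Å at the reactant end of the path. The saddle point shows N6-N5 at 2.37 Å at the transition state. On this distance, the forecast of 2.00 Å for N6-N5 was 0.37 Å too short.

Next, the electrons. A convention: by bond order is meant the Wiberg bond order in the IAO basis, by charge the IAO charge, at B3LYP-D3(BJ)/def2-SVP. What is left of the breaking bond is N6-N5 with a bond order of 0.23 at the transition state. The other bonds stand at N6-C3 with a bond order of 1.63, C3-C1 with a bond order of 1.05 and N5-N7 with a bond order of 2.21. I also want the course of the path: along the path the bonds change in one stage.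

The charges come next. The methylated nitrogen begins with a charge of 0.00 e on N6 at the reactant end of the path and carries a charge of -0.36 e on N6 at the transition state. Its former neighbour begins with a charge of -0.15 e on N5 at the reactant end of the path and carries a charge of -0.06 e on N5 at the transition state.

How far along is the saddle point? In the calculation, N6-N5 has made 83% of its change in bond order. The blind forecast that the transition state would be central does not hold: this is a late transition state.

Only the energies remain. Before them, the convention: the level is ωB97M-V/def2-TZVP//B3LYP-D3(BJ)/def2-SVP in the gas phase and the energies are given in electronic energy, unless something else is named; a barrier is counted from the minimum at the reactant end of the path. From ring to open chain the calculation finds a reaction energy of 23.1 kcal/mol in electronic energy between the minima at the two ends of the path at ωB97M-V/def2-TZVP//B3LYP-D3(BJ)/def2-SVP in the gas phase. The climb to the saddle point comes out as a barrier in electronic energy above the minimum at the reactant end of the path at ωB97M-V/def2-TZVP//B3LYP-D3(BJ)/def2-SVP in the gas phase that comes to 31.7 kcal/mol. The blind forecast of 31.0 kcal/mol for the barrier in electronic energy above the minimum at the reactant end of the path at ωB97M-V/def2-TZVP//B3LYP-D3(BJ)/def2-SVP in the gas phase was 0.7 kcal/mol too low, which counts as a hit.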